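The reactant `[NH2:4][NH:3][NH2:1]` is a chain of three nitrogen atoms. N3 stands in the middle and carries one hydrogen; N1 and N4 are the two ends, each an amino group. H1 sits on N1 and H4 sits on N4, so the two hydrogens that react belong to opposite ends of the chain, with N3 between them.

What must happen to reach the products? In `[NH2:4][NH:3][NH2:1]>>[H][H].[H]/[N:1]=[NH+:3]/[NH-:4]` the bond N4-H4 breaks, the bond N1-H1 breaks, and the bond H4-H1 forms, which sets free `[H][H]`. What stays is `[H]/[N:1]=[NH+:3]/[NH-:4]`, drawn with a positive formal charge on N3 and a negative one on N4. N3-N1 rises to a double bond in the drawing.

Which atoms take part at the saddle point? H4, N4, N3, N1 and H1 are the reacting atoms, and at the transition state they form a ring of five atoms.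

How are the energies of this step counted? Throughout, the level is B3LYP-D3(BJ)/def2-SVP in the gas phase and the energies are given in electronic energy, unless something else is named; a barrier is counted from the minimum at the reactant end of the path.

How high is the barrier, and what does each of the other levels give for the same structures? In the calculation, keeping the structures of the saddle point and of the minima on both sides as B3LYP-D3(BJ)/def2-SVP gave them, the barrier in electronic energy above the minimum at the reactant end of the path in the gas phase is 58.4 kcal/mol at B3LYP-D3(BJ)/def2-SVP, 59.6 kcal/mol at B3LYP/def2-SVP and 66.8 kcal/mol at ωB97M-V/def2-TZVP.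

What is the energy between the two ends of the path? At the geometry's own level the step has a 29.7 kcal/mol reaction energy in electronic energy between the minima at the two ends of the path at B3LYP-D3(BJ)/def2-SVP in the gas phase. With the dispersion term left out it has a 29.7 kcal/mol reaction energy in electronic energy between the minima at the two ends of the path at B3LYP/def2-SVP//B3LYP-D3(BJ)/def2-SVP in the gas phase. The third level assigns it a 35.8 kcal/mol reaction energy in electronic energy between the minima at the two ends of the path at ωB97M-V/def2-TZVP//B3LYP-D3(BJ)/def2-SVP in the gas phase.

What does the dispersion term do to the barrier? Here, at B3LYP-D3(BJ)/def2-SVP, in electronic energy, the D3(BJ) dispersion term lowers the barrier, counted from the minimum at the reactant end of the path, by 1.1 kcal/mol.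

And what is the shift against the geometry's own level? For this saddle point, going from B3LYP-D3(BJ)/def2-SVP to ωB97M-V/def2-TZVP//B3LYP-D3(BJ)/def2-SVP, in electronic energy in the gas phase, raises the barrier, counted from the minimum at the reactant end of the path, by 8.3 kcal/mol.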